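`C/C(N)=[C:6](N)/[C:8]([OH:2])=[CH:4]\C`

C6-C4 to make, C8-C6 to break, in `C/C(N)=[C:6](N)/[C:8]([OH:2])=[CH:4]\C>>[H]/[O+:2]=[C-:8]\[CH:4](C)/[C:6](N)=C(/C)N`. What changes in this step is this: a carbon-carbon bond forms, a carbon-carbon bond breaks, a carbon-oxygen single bond becomes a double bond and a carbon-carbon double bond becomes a single bond; the class of this step holds steps that start from one molecule, taken from a public data set and computed anew, that share one pattern of such changes with it. For the class it counts which bonds change and which of them share an atom, nothing else in the molecule; no member has more than 10 non-hydrogen atoms.

The reactant is a neutral open-chain diene with nine non-hydrogen atoms, and no charge is drawn on it. Its two carbon-carbon double bonds are joined through the C8-C6 single bond. C6 carries an amino group and is double-bonded to an unlabelled carbon, which bears a second amino group and a methyl group. C8 carries the hydroxy group, with O2 as its oxygen, and is double-bonded to C4, which makes C8, C4 and O2 an enol unit. C4 bears one hydrogen and a methyl group.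

C8-C6 breaks and C6-C4 forms in the same step: C6, with its amino group and its double bond, changes its carbon neighbour from C8 to C4. C8-C4 drops to a single bond and C8-O2 rises to a double bond. At the saddle point C4, C6 and C8 form a ring of three atoms, and O2 lies outside it.

New in the product is a saturated C4, bearing hydrogen, methyl, C6 and C8. C8 has only two neighbours, O2 and C4, and bears a formal negative charge. O2, with its hydrogen, bears a formal positive charge.

One level throughout, B3LYP-D3(BJ)/def2-SVP, geometries and harmonic frequencies included; 298.15 K, an ideal gas at 1 atm; in this class one molecule passes through the saddle point; each barrier is taken from the minimum at the reactant end of the path. A free energy of activation holds more than the electronic barrier: the changes in zero-point energy and thermal enthalpy, and the entropy change times minus the temperature. For this step the calculation gives 64.5 kcal/mol in electronic energy and 63.0 kcal/mol in free energy: its correction is -1.5 kcal/mol. Counted over 65 of the class's steps, the correction has a median of -1.3 kcal/mol; the middle four fifths reach from -2.2 kcal/mol to -0.6 kcal/mol; the step told here lies inside that range. With only the electronic barrier of a further step in hand: take off 1.3 kcal/mol, keep 0.9 kcal/mol as margin; at least four of five counted steps lay inside. Applied here the rule yields 63.2 kcal/mol, the calculation 63.0 kcal/mol; that leaves 0.2 kcal/mol, which is inside the margin.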